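The step as drawn is `CC(=O)N(C)c1ccc[n:3][c:4]1[N:6]=[N+:2]=[N-:8]>>CC(=O)N(C)c1ccc[n:3]2[c:4]1[n:6][n:2][n:8]2`.

As drawn, from left to right, this step is an azide-tetrazole ring closure.

Which bonds have to be made and broken? N3-N8 is the one bond that forms, and no bond is broken in the drawing. C4-N6, drawn single in the reactant, gains double-bond character in the product.

What is the reactant? It is a pyridine with N3 as its ring nitrogen. C4 stands next to N3 and carries an azide chain of three nitrogens: N6 is bonded to C4, N2 in the middle bears the positive formal charge, and N8 at the free end bears the negative one. On the other side of C4, the neighbouring ring carbon carries an amide nitrogen with a methyl group and an acetyl group.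

What is the product? It is a neutral fused bicycle with no formal charges. The new five-membered ring runs through N3, C4, N6, N2 and N8, so it holds four nitrogens and one carbon. It shares the atoms N3 and C4 with the six-membered ring, and N3 now has three ring bonds.

Barriers are heights above the reactant at its lowest located minimum; every structure stays as optimised in the gas phase; a solvent model changes the energy alone; every barrier here is an electronic energy at B3LYP-D3(BJ)/def2-SVP.

For this step a barrier of 21.1 kcal/mol in the gas phase stands beside one of 21.0 kcal/mol in a conductor-like polarizable continuum model of toluene; that makes a shift of -0.1 kcal/mol.

Among the steps counted for the class, 414 in all, the same change of medium shifts the barrier by -0.6 kcal/mol in the median, and by -0.9 kcal/mol to -0.2 kcal/mol in eight of ten; this step, itself counted, lies above that span.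

Should a further step of the class come up, the class's rule gives that step's barrier in the conductor-like model of toluene as the one in the gas phase less 0.6 kcal/mol; the margin that goes with the estimate is 0.4 kcal/mol, the span's greatest distance from the median; no error of a continuum model is in that margin, only the spread of the shift; with 0.4 kcal/mol of margin on 0.6 kcal/mol, eight cases of ten share the sign of the shift, while its size runs from -0.9 kcal/mol to -0.2 kcal/mol.

For the step at hand, 21.1 kcal/mol less 0.6 kcal/mol gives 20.5 kcal/mol, and the calculation in the conductor-like model of toluene has 21.0 kcal/mol; the two lie 0.5 kcal/mol apart, outside the margin; without the 0.6 kcal/mol of the rule the gap is 0.1 kcal/mol, the smaller of the two: here the 0.6 kcal/mol takes the estimate further off.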